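`O=[C:6]=[CH:4]Br.FC(F)[CH:5]=[O:2]`

C4-C5 forms and C6-O2 forms in this step, and C4-C6 drops to a single bond and C5-O2 drops to a single bond. The labelled equation is `O=[C:6]=[CH:4]Br.FC(F)[CH:5]=[O:2]>>O=[C:6]1[C@H:4](Br)[C@@H:5](C(F)F)[O:2]1`.

One reactant is bromoketene, `O=C=CBr`, labelled `O=[C:6]=[CH:4]Br`. In it an unlabelled oxygen atom is doubly bonded to C6, and C6 is doubly bonded to C4. C4 carries one hydrogen and the bromine atom, and C6 carries no substituent beyond those two double bonds. The other reactant is difluoroacetaldehyde, `O=CC(F)F`, labelled `FC(F)[CH:5]=[O:2]`. Its formyl carbon C5 is doubly bonded to O2 and carries one hydrogen and a difluoromethyl group. The two fluorine atoms are bonded to the carbon next to C5, and that carbon also carries a hydrogen of its own.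

The product is `O=C1O[C@H](C(F)F)[C@H]1Br`, labelled `O=[C:6]1[C@H:4](Br)[C@@H:5](C(F)F)[O:2]1`. It holds a four-membered ring of three carbon atoms and one oxygen atom. Going round that ring, one meets C6, C4, C5 and O2, and O2 is bonded back to C6. C6 keeps the unlabelled oxygen atom as a carbonyl oxygen outside the ring, and with the ring oxygen O2 beside it this carbon is the carbonyl carbon of a cyclic ester. C4 keeps the bromine atom and its hydrogen, and it now stands between C6 and C5. C5 keeps its hydrogen and the difluoromethyl group, and it is bonded to O2. The bromine atom and the difluoromethyl group therefore end up on adjacent ring carbons, and the two fluorine atoms lie one carbon outside the ring. C4 and C5 are both stereocentres in the drawn product, each with its configuration specified.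

A card of this reaction's class is counted over 36 reactions that we have computed ourselves, each with a path that joins its two ends; each is, as drawn, a [2+2] cycloaddition of a ketene with a carbonyl compound to a beta-lactone; all of them pair a monosubstituted ketene with an aliphatic aldehyde, and vary in the group on the ketene's end carbon and in the group that bears the formyl group. A barrier counts from the separated molecules; all energies are electronic, at ωB97M-V/def2-TZVP//B3LYP-D3(BJ)/def2-SVP in the gas phase. The card's barriers have a median of 17.1 kcal/mol; eight of ten lie between 11.7 kcal/mol and 22.3 kcal/mol. With each member left out in turn, the median of the others misses its barrier by 3.3 kcal/mol on the mean and comes within two kcal/mol for 44% of them. This reaction's own estimate, made without it, is 17.0 kcal/mol. Computed for this reaction itself, the barrier is 17.3 kcal/mol. This barrier lies inside the span in which eight of ten of the card's barriers lie. The estimate is 0.3 kcal/mol too low; this miss is smaller than the card's mean error, 3.3 kcal/mol. At the saddle point, C4-C5 measures 2.17 Å to 2.48 Å in eight of ten of the card's reactions, 2.31 Å by the card's estimate and 2.12 Å in the calculation; C6-O2 measures 1.66 Å to 1.99 Å in eight of ten of the card's reactions, 1.87 Å by the card's estimate and 2.01 Å in the calculation. Judged by how far the bond changes have come, the transition state is early.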